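Given `C[C:8](=[C:7]=O)/[C:3](C)=[CH:4]/C>>C[C:8]1=[C:3](C)[CH:4](C)[C:7]1=O`, which bonds between C3, C4, C7 and C8 have to be made and broken? This step is classed by the bonds that change in it: a carbon-carbon bond forms, a carbon-carbon single bond becomes a double bond and two carbon-carbon double bonds become single bonds; the other members are steps that start from one molecule, taken from a public data set and computed anew, that share this pattern. Of a structure only the changing bonds, and which of them have an atom in common, decide on membership; 10 non-hydrogen atoms is the largest member's size. You make one new bond, and you break none outright. Now take the reactant, and tell me what you see. It is a vinylketene. C7 is the ketene carbon, double-bonded to oxygen and to C8. C8 carries a methyl group and is joined by a single bond to C3. C3 carries a methyl group of its own and is double-bonded to C4, and C4 carries one hydrogen and a methyl group. Which atoms have to meet? C4-C7 forms, between the end carbon of the alkene and the ketene carbon. And the bonds that lie between those two atoms? C8-C7 drops to a single bond, C8-C3 rises to a double bond and C3-C4 drops to a single bond. At the saddle point the reacting atoms form a ring of four atoms. What do you get? A cyclobutenone, with a new four-membered carbon ring: C7 is now the carbonyl carbon inside the ring, C4 is a saturated ring carbon with its hydrogen and methyl group, and C8 and C3 are the two ends of the ring double bond, each with a methyl group. On geometries from B3LYP-D3(BJ)/def2-SVP throughout: electronic energies in the gas phase, with barriers from the minimum at the reactant end of the path. At M06-2X/def2-TZVP this step's barrier is 24.5 kcal/mol, at ωB97M-V/def2-TZVP 22.9 kcal/mol: a move by -1.6 kcal/mol. In its class, 388 steps computed alike, the same change comes to -1.5 kcal/mol in the median and to between -1.9 kcal/mol and -1.1 kcal/mol in eight of ten: this step lies inside that span. The barrier at ωB97M-V/def2-TZVP of a next step computed alike is estimated by its barrier at M06-2X/def2-TZVP with the class's median added, give or take 0.4 kcal/mol: the sum lay that near in eight of ten or more of the steps counted. With nothing added this step's barriers at M06-2X/def2-TZVP and at ωB97M-V/def2-TZVP lie 1.6 kcal/mol apart; the class's median added gives a sum of 23.0 kcal/mol, 0.1 kcal/mol away: within the allowance. This step belongs to the 388 steps counted.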